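Notes to self on the fragmentation `C[C@:9](N)([CH:8]=O)[CH2:3][CH:1]=O>>C[C:9](N)=[CH2:3].O=[CH:1][CH:8]=O`. Start with what the drawing shows. The reactant `C[C@:9](N)([CH:8]=O)[CH2:3][CH:1]=O` has a quaternary carbon, C9, that carries a methyl group, an amino group, a formyl group whose carbon is C8, and the methylene carbon C3. C3 in turn carries the second formyl group, whose carbon is C1. Both C8 and C1 are aldehyde carbons, each with one hydrogen and one oxygen. The products are `[CH2:3]=[C:9](C)N`, which keeps C9, C3, the methyl group and the amino group, and `O=[CH:1][CH:8]=O`, which holds C1 and C8 side by side.

Bookkeeping of bonds. C8-C1 forms. C9-C8 breaks. C3-C1 breaks. C9-C3 rises to a double bond. The four reacting carbons C9, C8, C1 and C3 make up a ring of four atoms at the transition state.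

What would one expect from the structures alone? The forecaster reasoned that the amino group on C9 would feed its lone pair in as the double bond develops, so that C3-C1 would weaken with its electrons drifting toward C1. It reasoned that such a C1 should attack the carbonyl carbon C8, so that the new bond would develop while the old bond to C9 still held. The forecaster thought that C9-C8 would let go only once C8 had its new partner, and it expected this cleavage to run as a separate second phase on the way down. The transition state was expected to sit midway. For the height, the forecaster argued that a four-membered ring of carbons and the loss of two carbon-carbon single bonds should cost a great deal, and that the amino group could pay back only part of it.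

Conventions, so I can read this again later: unless something else is named, an energy here is an electronic energy at B3LYP-D3(BJ)/def2-SVP in the gas phase, and a barrier is counted from the minimum at the reactant end of the path; and the bond orders are of Wiberg's kind, in the IAO basis.

Now along the path. At the start of the stretch the thing to look at is where the two formyl carbons stand relative to each other and to C9: 1% into the stretch of the path in which the bonds change, the electronic energy at B3LYP-D3(BJ)/def2-SVP in the gas phase stands at 17.0 kcal/mol above the minimum at the reactant end of the path; C8-C1 is 2.38 Å long (bond order 0.04), C9-C8 is 1.69 Å long (0.84), C3-C1 is 1.50 Å long (0.99).

Next, the top of the profile, with the same three bonds to compare: 45% into that stretch the energy stands at 52.0 kcal/mol; C8-C1 is 1.89 Å long (bond order 0.52), C9-C8 is 2.33 Å long (0.19), C3-C1 is 1.56 Å long (0.88). For the location, the transition state lies at 45% of the stretch of the path in which the bonds change. On the position, the blind forecast that the transition state would be central holds: judged by how far the bond changes have come, the transition state is central.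

The climb comes out as a 52.0 kcal/mol barrier in electronic energy above the minimum at the reactant end of the path at B3LYP-D3(BJ)/def2-SVP in the gas phase. The single-point check on the same geometry gives a 57.7 kcal/mol barrier in electronic energy above the minimum at the reactant end of the path at ωB97M-V/def2-TZVP//B3LYP-D3(BJ)/def2-SVP in the gas phase. On the height, the blind forecast of 62.0 kcal/mol for the barrier in electronic energy above the minimum at the reactant end of the path at B3LYP-D3(BJ)/def2-SVP in the gas phase came out 10.0 kcal/mol too high.

Which bond trails the others? The calculation finds that along the path C3-C1 lags behind C8-C1, and likewise along the path C3-C1 lags behind C9-C8. The markers for two of the bonds: C9-C8 is half changed at 28% of the stretch of the path in which the bonds change, and C3-C1 is half changed at 73% of that stretch.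

For the pair at C8, the blind forecast that C8-C1 would change before C9-C8 along the path has the numbers leaning against it: they put C9-C8 ahead, though not by enough on every measure for a firm call.

On the number of phases, the forecast that the path would run in two stages does not hold: along the path the bonds change in one stage.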